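In `O=[C:2]=[CH:9]F` the fluorine sits on C9, and its neighbour C2 carries only a doubly bonded oxygen. In `CC(C)(C)OC[CH:7]=[O:5]` the carbonyl carbon C7 bears one hydrogen and a methylene group, and that methylene group carries the tert-butoxy group through an ether oxygen; O5 is the carbonyl oxygen. With labels on the reacting atoms, the step is `O=[C:2]=[CH:9]F.CC(C)(C)OC[CH:7]=[O:5]>>CC(C)(C)OC[C@H:7]1[C@H:9](F)[C:2](=O)[O:5]1`. Two bonds form, C9-C7 and C2-O5, and C9-C2 and C7-O5 each drop to a single bond. The product `CC(C)(C)OC[C@@H]1OC(=O)[C@H]1F` holds a four-membered ring.

The step drawn here, read from left to right, is a [2+2] cycloaddition of a ketene with a carbonyl compound to a beta-lactone.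

From these structures the forecaster reasoned that the two partners would have to approach in a twisted way. It reasoned that charge would build up with nothing at hand to stabilize it, and it expected a costly climb. For the overall energy, the forecaster argued that two sigma bonds in place of two pi bonds would carry the step down from a high-energy ketene. It expected the new ring to take back a large share of that gain, and it judged that the net release would be moderate.

Barriers are counted from the separated molecules; unless something else is named they are given in electronic energy, in the gas phase, at ωB97M-V/def2-TZVP//B3LYP-D3(BJ)/def2-SVP. The calculation finds a barrier in electronic energy above the separated molecules at ωB97M-V/def2-TZVP//B3LYP-D3(BJ)/def2-SVP in the gas phase that comes to 11.5 kcal/mol. The blind forecast of 32.0 kcal/mol for the barrier in electronic energy above the separated molecules at ωB97M-V/def2-TZVP//B3LYP-D3(BJ)/def2-SVP in the gas phase lies 20.5 kcal/mol over the calculated value.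

The same saddle point can also be quoted in other kinds of energy. The first step along this line brings a barrier in electronic energy with zero-point energy above the separated molecules at ωB97M-V/def2-TZVP//B3LYP-D3(BJ)/def2-SVP in the gas phase that comes to 13.0 kcal/mol. The enthalpy of activation is the enthalpy of the saddle point minus that of the starting molecules, with the zero-point and thermal energies of each included. For this quantity the step has a barrier in enthalpy above the separated molecules at ωB97M-V/def2-TZVP//B3LYP-D3(BJ)/def2-SVP in the gas phase that comes to 12.4 kcal/mol. The calculation then arrives at a barrier in free energy (harmonic, 1 atm) above the separated molecules at ωB97M-V/def2-TZVP//B3LYP-D3(BJ)/def2-SVP in the gas phase that comes to 24.9 kcal/mol. The low modes enter next, with a barrier in free energy (low modes after Grimme, 1 atm) above the separated molecules at ωB97M-V/def2-TZVP//B3LYP-D3(BJ)/def2-SVP in the gas phase that comes to 26.0 kcal/mol. The standard state comes last, with a barrier in free energy (harmonic, 1 M) above the separated molecules at ωB97M-V/def2-TZVP//B3LYP-D3(BJ)/def2-SVP in the gas phase that comes to 23.0 kcal/mol. Its counterpart for the low modes is a barrier in free energy (low modes after Grimme, 1 M) above the separated molecules at ωB97M-V/def2-TZVP//B3LYP-D3(BJ)/def2-SVP in the gas phase that comes to 24.1 kcal/mol.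

The method can be varied as well, on fixed structures. Keeping the structures of the saddle point and of the minima on both sides as B3LYP-D3(BJ)/def2-SVP gave them, the barrier in electronic energy above the separated molecules in the gas phase is 7.3 kcal/mol at B3LYP-D3(BJ)/def2-SVP, 10.5 kcal/mol at B3LYP/6-31G(d), 10.8 kcal/mol at M06-2X/6-31G(d), 11.0 kcal/mol at ωB97X-D/def2-SVP and 11.5 kcal/mol at ωB97M-V/def2-TZVP. Taken one at a time, going from B3LYP-D3(BJ)/def2-SVP to B3LYP/6-31G(d)//B3LYP-D3(BJ)/def2-SVP, in electronic energy in the gas phase, raises the barrier, counted from the separated molecules, by 3.2 kcal/mol. Likewise, going from B3LYP-D3(BJ)/def2-SVP to M06-2X/6-31G(d)//B3LYP-D3(BJ)/def2-SVP, in electronic energy in the gas phase, raises the barrier, counted from the separated molecules, by 3.5 kcal/mol. In the same way, going from B3LYP-D3(BJ)/def2-SVP to ωB97X-D/def2-SVP//B3LYP-D3(BJ)/def2-SVP, in electronic energy in the gas phase, raises the barrier, counted from the separated molecules, by 3.6 kcal/mol.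

Continuum models of two media come last, with two models for each. Going from the gas phase to a conductor-like polarizable continuum model of acetonitrile at B3LYP-D3(BJ)/def2-SVP, in electronic energy, moves the barrier, counted from the separated molecules, by 0.8 kcal/mol, which counts as about the same. Going from the gas phase to the SMD (solvation model based on density) continuum model of acetonitrile at B3LYP-D3(BJ)/def2-SVP, in electronic energy, lowers the barrier, counted from the separated molecules, by 1.7 kcal/mol. Turning to the other medium, going from the gas phase to a conductor-like polarizable continuum model of toluene at B3LYP-D3(BJ)/def2-SVP, in electronic energy, moves the barrier, counted from the separated molecules, by 0.3 kcal/mol, which counts as about the same. Going from the gas phase to the SMD (solvation model based on density) continuum model of toluene at B3LYP-D3(BJ)/def2-SVP, in electronic energy, moves the barrier, counted from the separated molecules, by 0.5 kcal/mol, which counts as about the same.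

What remains is where the step leads. The calculation closes the path with a reaction energy of -40.6 kcal/mol in electronic energy between the minima at the two ends of the path at ωB97M-V/def2-TZVP//B3LYP-D3(BJ)/def2-SVP in the gas phase. Its counterpart from the geometry's own method is a reaction energy of -37.4 kcal/mol in electronic energy between the minima at the two ends of the path at B3LYP-D3(BJ)/def2-SVP in the gas phase. A third value is a reaction energy of -48.0 kcal/mol in electronic energy between the separate, relaxed molecules of the two sides at ωB97M-V/def2-TZVP//B3LYP-D3(BJ)/def2-SVP in the gas phase. The blind forecast of -22.0 kcal/mol for the reaction energy in electronic energy between the separate, relaxed molecules of the two sides at ωB97M-V/def2-TZVP//B3LYP-D3(BJ)/def2-SVP in the gas phase lies 26.0 kcal/mol over the calculated value.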